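`O=C1[CH2:6][O:5][C@H:9]2C[C@@H:3]12`

Look at the ring of five atoms in which bonds break and form: H6, C6, O5, C9 and C3. Here is the reactant with its labels, `O=C1[CH2:6][O:5][C@H:9]2C[C@@H:3]12`, and here the product, `[O-]C1=[CH:6][O+:5]=[CH:9]C[CH2:3]1`. You can read the bookkeeping straight off the drawings. C6 is a methylene carbon with the ketone carbon on one side and O5 on the other. C9 and C3 are two corners of a three-membered ring, and C3 is bonded to the ketone carbon as well. What has to happen? C6-H6 breaks, C3-H6 forms, and C9-C3 breaks, which opens the three-membered ring and leaves a single six-membered one. O5-C9 and the bond from C6 to the ketone carbon, both drawn single in the reactant, rise to double bonds, and the carbonyl bond drops to a single bond in the product, where O5 carries a formal positive charge and the former ketone oxygen a formal negative one.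

Now you have questions. Where does H6 sit at the saddle point, between its two carbons? How much of the ring bond is left there?

Take the distances. In the reactant the calculation gives C6-H6 at 1.10 Å in the reactant as the data set optimised it and C9-C3 at 1.51 Å. At the saddle point it gives 1.35 Å for C3-H6 and 1.68 Å for C9-C3 and 1.75 Å for C6-H6 at the transition state. What does the imaginary mode look like? The calculation gives a single imaginary frequency of 1192i cm-1.

Distances alone do not tell you how far each bond has changed, and for that you need a measure: by bond order is meant the Wiberg bond order in the IAO basis, by charge the IAO charge, at B3LYP-D3(BJ)/def2-SVP on the data set's geometries. On the hydrogen's old bond, C6-H6 stands at 75% of its change in bond order at the transition state. On its new bond and on the ring bond, C3-H6 stands at 42% of its change in bond order, and C9-C3 stands at 25% of its change in bond order. Which of the two breaking bonds has come further? C6-H6 is further along than C9-C3 at the transition state. And the oxygen's bond to C9? The calculation gives O5-C9 with a bond order of 1.06 at the transition state. Does H6 carry charge while it sits between the carbons? You find a charge of 0.16 e on H6 in the reactant as the data set optimised it, against a charge of 0.23 e on H6 at the transition state. As for where the saddle point stands between the two sides, the transition state is central.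

Only now the energies, and a word on convention before them: what follows is electronic energy at B97-D3/def2-mSVP in the gas phase wherever nothing else is named, with each barrier counted from the reactant as the data set optimised it. The energies at B97-D3/def2-mSVP are those of the data set of Grambow, Pattanaik and Green; the set checked that the motion of the imaginary mode fits the bonds that change and reports no path followed down from the saddle point; bond orders, charges and any energy named at B3LYP-D3(BJ)/def2-SVP are ours, on the data set's geometries. How high is the climb? The calculation gives an 84.2 kcal/mol barrier in electronic energy at B97-D3/def2-mSVP in the gas phase (above the reactant as the data set optimised it). How do the two sides compare? It gives a reaction energy of 13.7 kcal/mol in electronic energy at B97-D3/def2-mSVP in the gas phase (between the two sides as the data set optimised them). And the way back? For that the calculation gives a 70.5 kcal/mol reverse barrier in electronic energy at B97-D3/def2-mSVP in the gas phase (above the product as the data set optimised it).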